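Which bonds have to be made and broken in `C[C:11](=[CH2:8])/[CH:2]=[CH:6]\[CH:1]=[CH:9]/[CH2:10]c1ccccc1>>C/[C:11]([CH3:8])=[CH:2]/[CH:6]=[CH:1]\[CH:9]=[CH:10]/c1ccccc1`? The step drawn here, read from left to right, is a [1,7]-sigmatropic hydrogen shift. H10-C8 forms and H10-C10 breaks. These are the only bonds to hydrogen that change, and H10 is the only atom that changes its partner.

What is the reactant? It is an open chain of seven carbons, in the order C8, C11, C2, C6, C1, C9, C10, and it carries no formal charge. The chain holds a conjugated triene, with double bonds at C11-C8, C6-C2 and C9-C1. The single bonds C2-C11 and C1-C6 link them, and C6-C2 and C9-C1 are both drawn cis.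

What sits at the two reacting carbons? C10 is a methylene carbon: it bears H10, a second hydrogen, the phenyl ring and C9. C8 is a methylene end, bonded only to C11 and its own two hydrogens. Its neighbour C11 bears a methyl group.

What becomes of the triene? C11-C8, C6-C2 and C9-C1 each drop to a single bond. C2-C11, C1-C6 and C10-C9 each rise to a double bond. The three double bonds have thus shifted by one position along the same seven carbons.

What is new in the product? It is an isomer of the reactant, and its triene now ends at the phenyl ring, with which it is conjugated. C8 has become a methyl group, so C11 bears two methyl groups. C10 keeps one hydrogen, and C1-C6 and C10-C9 are drawn cis.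

Geometries from B3LYP-D3(BJ)/def2-SVP; on them electronic energies in the gas phase, barriers from the reactant at its lowest located minimum. This step's barrier reads 16.7 kcal/mol at B3LYP-D3(BJ)/def2-SVP and 23.6 kcal/mol at ωB97M-V/def2-TZVP, a move by +6.9 kcal/mol. In its class, 151 steps computed alike, the same change comes to +6.5 kcal/mol in the median and to between +5.7 kcal/mol and +7.3 kcal/mol in eight of ten: this step lies inside that span. In eight of ten or more of these steps the class's median, added to the barrier at B3LYP-D3(BJ)/def2-SVP, gave the barrier at ωB97M-V/def2-TZVP to within 0.8 kcal/mol: on a next step of the class computed alike allow for that much. On this step itself 16.7 kcal/mol with the median added gives 23.2 kcal/mol, 0.4 kcal/mol from the 23.6 kcal/mol at ωB97M-V/def2-TZVP: within that allowance.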